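`CO[C:4]1=[C:8](O[Si](C)(C)C)[CH2:5][S:2](=O)(=O)[CH2:7]1>>CO[C:4]([C:8](O[Si](C)(C)C)=[CH2:5])=[CH2:7].O=[S:2]=O`

`CO[C:4]1=[C:8](F)[CH2:5][S:2](=O)(=O)[CH2:7]1>>CO[C:4]([C:8](F)=[CH2:5])=[CH2:7].O=[S:2]=O`

The two reactions drawn here belong to one class: read from left to right, each is a cheletropic loss of sulfur dioxide from a 3-sulfolene to a diene.

One change separates the two structures: the trimethylsiloxy member carries a trimethylsiloxy group on C8, where the fluoro member carries a fluorine atom. Everything else is common to both. Each reactant is a five-membered ring of one sulfur and four carbons. Around the ring the atoms run S2, C5, C8, C4, C7 and back to S2. S2 carries two oxygens, C5 and C7 are methylene carbons, C4 bears a methoxy group, and C4 and C8 share the ring double bond. In both reactions two bonds break, C5-S2 and C7-S2. C5-C8 rises to a double bond, C4-C7 rises to a double bond, and C8-C4 drops to a single bond. The varied group is attached to C8, which holds neither breaking bond. C8 is bonded directly to C5, an end of a breaking bond, and lies two bonds from S2. The trimethylsiloxy group is attached through its oxygen, which also carries a silicon with three methyl groups. The products are sulfur dioxide, built from S2 and its two oxygens, and an open diene on the four-carbon chain C5, C8, C4, C7, with both substituents still in place.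

Both members' barriers are counted from the reactant at its lowest located minimum; gaps of 1.0 kcal/mol or less are left uncalled; each structure is the one optimised at B3LYP-D3(BJ)/def2-SVP, whatever the level of its energy; every barrier below is an electronic energy in the gas phase.

At M06-2X/def2-TZVP the calculation gives 28.6 kcal/mol for the trimethylsiloxy member and 30.7 kcal/mol for the fluoro member: the two lie 2.1 kcal/mol apart, and the trimethylsiloxy member has the lower barrier.

The trimethylsiloxy member comes to a barrier of 30.4 kcal/mol at ωB97M-V/def2-TZVP, the fluoro member to one of 32.4 kcal/mol: the two lie 2.0 kcal/mol apart, and the trimethylsiloxy member has the lower barrier.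

From M06-2X/def2-TZVP to ωB97M-V/def2-TZVP the trimethylsiloxy member's barrier moves by +1.8 kcal/mol and the fluoro member's by +1.7 kcal/mol: the gap (the fluoro member's barrier less the trimethylsiloxy member's) goes from +2.1 kcal/mol to +2.0 kcal/mol and so moves by 0.1 kcal/mol.

Taking the counted pairs of the class together, 397 pairs of 293 reactions, the median size of a barrier's move is 2.1 kcal/mol, that of a gap's move 0.2 kcal/mol; 0.4 kcal/mol or less is the move of eight gaps in ten; 240 of the pairs have a gap that is called at M06-2X/def2-TZVP: at ωB97M-V/def2-TZVP the order is kept in 227 of these, turned round in none and too close to call in 13; this pair is among those counted.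

Turning to a further pair of the class, the gap at M06-2X/def2-TZVP stands for the gap at ωB97M-V/def2-TZVP, give or take 0.4 kcal/mol in eight cases of ten; a barrier by itself moves by 2.1 kcal/mol in the median, at least twice as far as a gap (0.2 kcal/mol); how true either level is lies outside these numbers.

The gap of this pair moves by 0.1 kcal/mol, which lies within the 0.4 kcal/mol that covers eight cases of ten; and the order stands: the lower barrier is the trimethylsiloxy member's at M06-2X/def2-TZVP and at ωB97M-V/def2-TZVP.

How often such an estimate holds was counted on some computed cases of the class; for further cases it may hold less often.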